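Look at the reactant with me, `[H]/N=C(/C)[N+:4](N)([O-:7])[CH2:8]C`. What sits on N4? Four groups: the carbon of an imine that also carries a methyl group, an amino group, the oxide oxygen O7, and the ethyl group through its methylene carbon C8. N4 is drawn with a positive formal charge and O7 with a negative one, and the two are bonded to each other. Now the product, `[H]/N=C(/C)[N:4](N)[O:7][CH2:8]C`. What has changed? The ethyl group has left nitrogen and sits on oxygen. C8-N4 breaks and C8-O7 forms, while N4 and O7 stay bonded, and both formal charges are gone from the drawing. The imine, its methyl group and the amino group are drawn the same on both sides.

So C8 passes from one atom to its direct neighbour. How high is the barrier for that, and how does the number differ when you change the level of theory? You need a convention before any energy makes sense: barriers are counted from the minimum at the reactant end of the path; unless something else is named they are given in electronic energy, in the gas phase, at B3LYP-D3(BJ)/def2-SVP. The saddle point and the two minima beside it were optimised at that level, and each further level is a single point on those structures.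

Take the barriers in the order of the level names. For this ethyl shift, keeping the structures of the saddle point and of the minima on both sides as B3LYP-D3(BJ)/def2-SVP gave them, the barrier in electronic energy above the minimum at the reactant end of the path in the gas phase is 57.3 kcal/mol at B3LYP-D3(BJ)/def2-SVP, 56.5 kcal/mol at B3LYP/def2-SVP, 60.2 kcal/mol at M06-2X/def2-TZVP and 57.9 kcal/mol at ωB97M-V/def2-TZVP.

What about the two ends of the path? The geometry's own level yields a reaction energy of -14.9 kcal/mol in electronic energy between the minima at the two ends of the path at B3LYP-D3(BJ)/def2-SVP in the gas phase. Leaving out the dispersion term, you get a reaction energy of -17.3 kcal/mol in electronic energy between the minima at the two ends of the path at B3LYP/def2-SVP//B3LYP-D3(BJ)/def2-SVP in the gas phase. Next you have a reaction energy of -13.6 kcal/mol in electronic energy between the minima at the two ends of the path at M06-2X/def2-TZVP//B3LYP-D3(BJ)/def2-SVP in the gas phase. The last level in the row yields a reaction energy of -13.2 kcal/mol in electronic energy between the minima at the two ends of the path at ωB97M-V/def2-TZVP//B3LYP-D3(BJ)/def2-SVP in the gas phase.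

Now the shifts of the barrier against the geometry's own level, in the same order. What does the dispersion term do? Here, at B3LYP-D3(BJ)/def2-SVP, in electronic energy, the D3(BJ) dispersion term moves the barrier, counted from the minimum at the reactant end of the path, by 0.8 kcal/mol, which counts as about the same. For the next level, set against B3LYP-D3(BJ)/def2-SVP, M06-2X/def2-TZVP//B3LYP-D3(BJ)/def2-SVP raises the barrier, counted from the minimum at the reactant end of the path, by 2.9 kcal/mol, both in electronic energy in the gas phase. And for the last one, set against B3LYP-D3(BJ)/def2-SVP, ωB97M-V/def2-TZVP//B3LYP-D3(BJ)/def2-SVP moves the barrier, counted from the minimum at the reactant end of the path, by 0.5 kcal/mol, which counts as about the same, both in electronic energy in the gas phase.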